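The diene `[CH2:7]=[CH:9]/[CH:6]=[CH:5]\OC(C)=O` carries an acetoxy group on C5, one terminus of its four-carbon chain C5, C6, C9, C7; the other terminus, C7, is an unsubstituted methylene end. In the alkene partner `[CH2:2]=[CH:1]C=O`, the formyl group sits on C1, while C2 is a plain methylene carbon. The product `CC(=O)O[C@H:5]1[CH:6]=[CH:9][CH2:7][C@H:1](C=O)[CH2:2]1` is a cyclohexene ring in which the carbon bearing the acetoxy group and the carbon bearing the formyl group are separated by the methylene carbon C2.

Reading reactants against product gives the bond changes directly. C7-C1 forms and C5-C2 forms, so the ring closes. C9-C6 rises to a double bond. C7-C9 drops to a single bond, C6-C5 drops to a single bond, and C1-C2 drops to a single bond. At the saddle point the reacting atoms form a ring of six atoms, in the endo arrangement with the diene s-cis.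

The saddle point and the minima on both sides were optimised at B3LYP-D3(BJ)/def2-SVP; every other level treated below is a single-point evaluation on those structures. Two questions are open. How high is the barrier at each of these levels? By how much does each value differ from that of the geometry's own level?

On conventions, barriers are counted from the separated molecules; unless something else is named they are given in electronic energy, in the gas phase, at B3LYP-D3(BJ)/def2-SVP. For this cycloaddition the calculation gives a 13.1 kcal/mol barrier in electronic energy above the separated molecules at B3LYP-D3(BJ)/def2-SVP in the gas phase. The same treatment with the dispersion term left out yields a 23.5 kcal/mol barrier in electronic energy above the separated molecules at B3LYP/def2-SVP//B3LYP-D3(BJ)/def2-SVP in the gas phase. Next in the series comes a 19.1 kcal/mol barrier in electronic energy above the separated molecules at M06-2X/def2-TZVP//B3LYP-D3(BJ)/def2-SVP in the gas phase. The computed value for the following level is a 19.9 kcal/mol barrier in electronic energy above the separated molecules at ωB97M-V/def2-TZVP//B3LYP-D3(BJ)/def2-SVP in the gas phase. The remaining pair of levels shares one name and differs in basis set: one finds a 17.1 kcal/mol barrier in electronic energy above the separated molecules at ωB97X-D/def2-SVP//B3LYP-D3(BJ)/def2-SVP in the gas phase, and then a 21.2 kcal/mol barrier in electronic energy above the separated molecules at ωB97X-D/def2-TZVP//B3LYP-D3(BJ)/def2-SVP in the gas phase.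

The reaction energies are taken in the same order, beginning with a -43.6 kcal/mol reaction energy in electronic energy between the separate, relaxed molecules of the two sides at B3LYP-D3(BJ)/def2-SVP in the gas phase. Then comes a -35.6 kcal/mol reaction energy in electronic energy between the separate, relaxed molecules of the two sides at B3LYP/def2-SVP//B3LYP-D3(BJ)/def2-SVP in the gas phase. The two levels after it return a -43.6 kcal/mol reaction energy in electronic energy between the separate, relaxed molecules of the two sides at M06-2X/def2-TZVP//B3LYP-D3(BJ)/def2-SVP in the gas phase and a -46.1 kcal/mol reaction energy in electronic energy between the separate, relaxed molecules of the two sides at ωB97M-V/def2-TZVP//B3LYP-D3(BJ)/def2-SVP in the gas phase. The last pair delivers a -51.6 kcal/mol reaction energy in electronic energy between the separate, relaxed molecules of the two sides at ωB97X-D/def2-SVP//B3LYP-D3(BJ)/def2-SVP in the gas phase and a -44.8 kcal/mol reaction energy in electronic energy between the separate, relaxed molecules of the two sides at ωB97X-D/def2-TZVP//B3LYP-D3(BJ)/def2-SVP in the gas phase.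

There remain the shifts of the barrier against the geometry's own level. Going from B3LYP-D3(BJ)/def2-SVP to B3LYP/def2-SVP//B3LYP-D3(BJ)/def2-SVP, in electronic energy in the gas phase, raises the barrier, counted from the separated molecules, by 10.4 kcal/mol. Going from B3LYP-D3(BJ)/def2-SVP to M06-2X/def2-TZVP//B3LYP-D3(BJ)/def2-SVP, in electronic energy in the gas phase, raises the barrier, counted from the separated molecules, by 5.9 kcal/mol. Going from B3LYP-D3(BJ)/def2-SVP to ωB97M-V/def2-TZVP//B3LYP-D3(BJ)/def2-SVP, in electronic energy in the gas phase, raises the barrier, counted from the separated molecules, by 6.7 kcal/mol. Going from B3LYP-D3(BJ)/def2-SVP to ωB97X-D/def2-SVP//B3LYP-D3(BJ)/def2-SVP, in electronic energy in the gas phase, raises the barrier, counted from the separated molecules, by 4.0 kcal/mol. Going from B3LYP-D3(BJ)/def2-SVP to ωB97X-D/def2-TZVP//B3LYP-D3(BJ)/def2-SVP, in electronic energy in the gas phase, raises the barrier, counted from the separated molecules, by 8.1 kcal/mol.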